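`[N-:3]=[N+:8]=[O:6].CC(=O)c1ccc([C:9]#[CH:7])cc1`

The bonds to account for are O6-C9 and N3-C7, two bonds that have to be made, in `[N-:3]=[N+:8]=[O:6].CC(=O)c1ccc([C:9]#[CH:7])cc1>>CC(=O)c1ccc(-[c:9]2[o:6][n:8][n:3][cH:7]2)cc1`. The drawing shows nothing that has to be broken, and that can be checked by counting: every heavy atom of `[N-]=[N+]=O` and of `C#Cc1ccc(C(C)=O)cc1` is still present in `CC(=O)c1ccc(-c2cnno2)cc1`. As drawn, from left to right, this step is a 1,3-dipolar cycloaddition of nitrous oxide to an alkyne.

Read the labels with care. In nitrous oxide the chain runs N3, N8, O6, with N8 in the middle carrying the positive formal charge and N3 the negative one. In the alkyne, C9 bears the benzene ring, whose opposite position holds the acetyl group, and C7 bears the hydrogen. C9 and C7 are joined by a triple bond. O6 bonds to C9 and N3 bonds to C7, so the drawn product closes a ring of five atoms: O6, N8, N3, C7, C9. The links O6-N8, N8-N3 and C9-C7 remain in that ring. The drawing leaves open where the transition state lies and whether the two new bonds change together or one after the other.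

Two conventions come before any number is believed. Unless the sentence names something else, read every energy as electronic energy at B3LYP-D3(BJ)/def2-SVP in the gas phase and every barrier as measured from the complex of the two partners. Also, bond orders are Wiberg bond orders in the IAO basis.

Where, then, does the transition state lie? The transition state lies at 31% of the stretch of the path in which the bonds change. Look at O6-C9 and N3-C7 there: at 31% of the stretch of the path in which the bonds change, the electronic energy at B3LYP-D3(BJ)/def2-SVP in the gas phase is 27.2 kcal/mol above the complex of the two partners, with O6-C9 at 2.22 Å (bond order 0.25), N3-C7 at 1.99 Å (0.40). Is that saddle point early or late? Early or late is judged here by the bond orders: on average the two forming bonds have come 26% of their way at the transition state (early under 40%, late over 60%), which makes it early; the place on the way, in per cent of the stretch, is a second measure.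

How high is the barrier? The calculation gives a 27.2 kcal/mol barrier at B3LYP-D3(BJ)/def2-SVP in the gas phase, in electronic energy, above the complex of the two partners. Right beside it stands a 31.5 kcal/mol barrier at ωB97M-V/def2-TZVP//B3LYP-D3(BJ)/def2-SVP in the gas phase, in electronic energy, above the complex of the two partners.

Do O6-C9 and N3-C7 change together or one after the other? Along the path O6-C9 lags behind N3-C7. Can that sequence be dated for each bond? N3-C7 has made half of its change by 44% of the stretch of the path in which the bonds change, and O6-C9 has made half of its change by 60% of that stretch. Along the path the bonds change in one stage.

What have O6-C9 and N3-C7 become towards the other side of the stretch? At 96% of the stretch of the path in which the bonds change, the electronic energy at B3LYP-D3(BJ)/def2-SVP in the gas phase is 29.6 kcal/mol below the complex of the two partners, with O6-C9 at 1.47 Å (bond order 1.03), N3-C7 at 1.40 Å (1.22). Careful: the point at 96% of that stretch is not the path's end: its energy stands 12.1 kcal/mol above the minimum at the product end of the path. The whole step carries a reaction energy of -41.7 kcal/mol at B3LYP-D3(BJ)/def2-SVP in the gas phase, in electronic energy, between the minima at the two ends of the path.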